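The bonds to make and break come straight off the drawing of `O=[N+]([O-])c1ccc([N:3]=[N+:1]=[N-:2])cc1.O=C1OC(=O)[CH:8]=[CH:6]1>>O=C1OC(=O)[C@@H:8]2[N:2]=[N:1][N:3](c3ccc([N+](=O)[O-])cc3)[C@H:6]12`: N3-C6 and N2-C8 are the two new ones. Nothing comes apart outright, but C6-C8 drops to a single bond, and N3-N1 drops to a single bond as well. N3 is the nitrogen that carries the nitrophenyl ring, N2 is the end atom of the nitrogen chain, and N1 stands between them, bonded to both. C6 and C8 are the two carbons of the double bond in the anhydride ring, each bonded to a carbonyl carbon. The formal charges on N1 and N2 are gone in the product, and the nitro group is drawn unchanged on both sides. N3, N1, N2, C8 and C6 end up in a new five-membered ring, fused to the anhydride ring through C6-C8.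

The step drawn here, read from left to right, is a 1,3-dipolar cycloaddition of an azide to an alkene.

The saddle point and the minima on both sides were optimised at B3LYP-D3(BJ)/def2-SVP, and every other level here is a single point on those geometries. At the saddle point the reacting atoms form a ring of five atoms. For a chemist reading a barrier, the questions are plain. How high is the barrier at the level that found the geometry? What does each other level give? How far apart are the numbers?

Energies are given in electronic energy at B3LYP-D3(BJ)/def2-SVP in the gas phase and a barrier is counted from the separated molecules, unless something else is named. The step carries an 11.0 kcal/mol barrier above the separated molecules, in electronic energy at B3LYP-D3(BJ)/def2-SVP in the gas phase.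

Now the single points, one method after another, and within a method one basis set after the other. The first of them shows a 14.6 kcal/mol barrier above the separated molecules, in electronic energy at M06-2X/6-31G(d)//B3LYP-D3(BJ)/def2-SVP in the gas phase. The same method with the other basis set shows a 16.6 kcal/mol barrier above the separated molecules, in electronic energy at M06-2X/6-311+G(d,p)//B3LYP-D3(BJ)/def2-SVP in the gas phase. Next in line, the step has a 16.7 kcal/mol barrier above the separated molecules, in electronic energy at ωB97X-D/6-311+G(d,p)//B3LYP-D3(BJ)/def2-SVP in the gas phase. The last of the four single points leaves a 14.5 kcal/mol barrier above the separated molecules, in electronic energy at PBE0-D3(BJ)/def2-TZVP//B3LYP-D3(BJ)/def2-SVP in the gas phase.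

Now the other end of the path: what is the product worth against the starting pair? The geometry's own level shows a reaction energy that comes to -21.9 kcal/mol between the separate, relaxed molecules of the two sides, in electronic energy at B3LYP-D3(BJ)/def2-SVP in the gas phase. In the order used for the barriers, the series opens with a reaction energy that comes to -27.8 kcal/mol between the separate, relaxed molecules of the two sides, in electronic energy at M06-2X/6-31G(d)//B3LYP-D3(BJ)/def2-SVP in the gas phase. The other basis set brings a reaction energy that comes to -23.9 kcal/mol between the separate, relaxed molecules of the two sides, in electronic energy at M06-2X/6-311+G(d,p)//B3LYP-D3(BJ)/def2-SVP in the gas phase. Next in line stands a reaction energy that comes to -24.4 kcal/mol between the separate, relaxed molecules of the two sides, in electronic energy at ωB97X-D/6-311+G(d,p)//B3LYP-D3(BJ)/def2-SVP in the gas phase. The series closes with a reaction energy that comes to -23.7 kcal/mol between the separate, relaxed molecules of the two sides, in electronic energy at PBE0-D3(BJ)/def2-TZVP//B3LYP-D3(BJ)/def2-SVP in the gas phase.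

That leaves the gap between each barrier and the one from the geometry's own level, in the same order. Starting with the pair that shares one method, set against B3LYP-D3(BJ)/def2-SVP, M06-2X/6-31G(d)//B3LYP-D3(BJ)/def2-SVP raises the barrier, counted from the separated molecules, by 3.6 kcal/mol; both barriers are in electronic energy in the gas phase. With the other basis set of that pair, set against B3LYP-D3(BJ)/def2-SVP, M06-2X/6-311+G(d,p)//B3LYP-D3(BJ)/def2-SVP raises the barrier, counted from the separated molecules, by 5.6 kcal/mol; both barriers are in electronic energy in the gas phase. One method on, set against B3LYP-D3(BJ)/def2-SVP, ωB97X-D/6-311+G(d,p)//B3LYP-D3(BJ)/def2-SVP raises the barrier, counted from the separated molecules, by 5.7 kcal/mol; both barriers are in electronic energy in the gas phase. For the last single point, set against B3LYP-D3(BJ)/def2-SVP, PBE0-D3(BJ)/def2-TZVP//B3LYP-D3(BJ)/def2-SVP raises the barrier, counted from the separated molecules, by 3.5 kcal/mol; both barriers are in electronic energy in the gas phase.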